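Here is the question for today: when this sulfur picks up the carbon at the other end of the allyl chain, which moves off the mark first, the old carbon-oxygen bond or the new carbon-sulfur bond?

Here is the step, with labels on the reacting atoms: `O=[N+]([O-])c1ccc([S@:2](=O)[O:1][CH2:7][C:6](Cl)=[CH2:5])cc1>>O=[N+]([O-])c1ccc([S:2](=O)([CH2:5][C:6](Cl)=[CH2:7])=[O:1])cc1`.

The step drawn here, read from left to right, is a [2,3] rearrangement of an allyl sulfinate to an allyl sulfone.

Read the left side with me. S2 carries the aromatic ring, which has a nitro group opposite the sulfur, along with a doubly bonded oxygen and O1. O1 is joined to C7, C7 to C6, and C6 bears the chlorine and a double bond to C5. Now the right side. What has changed? C5-S2 forms and C7-O1 breaks. C6-C7 rises to a double bond, C5-C6 drops to a single bond, and O1-S2 gains double-bond character. The chlorine stays on C6, the central carbon of the chain. At the transition state the reacting atoms S2, O1, C7, C6 and C5 form a ring of five atoms. Do the two bond changes run in step, or does one run ahead of the other?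

Go to the saddle point. How long are the two bonds there? The optimised structure has C5-S2 at 2.50 Å and C7-O1 at 2.03 Å at the transition state. For scale, take C7-O1 at 1.42 Å at the reactant end of the path and C5-S2 at 1.84 Å at the product end of the path.

How far has each bond come? For this question, note that charges are IAO charges and bond orders are Wiberg bond orders in the IAO basis, at B3LYP-D3(BJ)/def2-SVP. C7-O1 has made 60% of its change in bond order at the transition state, and C5-S2 has made 33% of its change in bond order. On average the two forming and breaking bonds stand at 46% of their change in bond order, and the transition state is central. What about the chain between them? You find C6-C7 with a bond order of 1.40 at the transition state and C5-C6 with a bond order of 1.47.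

As C7-O1 breaks, where does the charge go? The calculation has O1 with a charge of -0.56 e at the reactant end of the path and O1 with a charge of -0.73 e at the transition state. Its neighbour shows S2 with a charge of 1.24 e at the reactant end of the path and S2 with a charge of 1.46 e at the transition state.

So back to our opening question. Along the path C7-O1 changes before C5-S2, and the path has a single stage.

How high is the climb? One convention first: unless the sentence names something else, read every energy as electronic energy at ωB97M-V/def2-TZVP on geometries from B3LYP-D3(BJ)/def2-SVP in the gas phase and every barrier as measured from the reactant at its lowest located minimum. The calculation places this step at a barrier of 37.2 kcal/mol at ωB97M-V/def2-TZVP//B3LYP-D3(BJ)/def2-SVP in the gas phase, in electronic energy, above the reactant at its lowest located minimum. And where does the step end? It comes out with a -9.7 kcal/mol reaction energy at ωB97M-V/def2-TZVP//B3LYP-D3(BJ)/def2-SVP in the gas phase, in electronic energy, between the reactant and the product, each at its lowest located minimum.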